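`C[N:3]1[C:2](=O)[N:7]1[CH3:5]`

Four atoms make up the ring in which the bonds change: the methyl carbon C5, the two nitrogens N7 and N3, and the carbonyl carbon C2. In the reactant `C[N:3]1[C:2](=O)[N:7]1[CH3:5]` the two nitrogens and C2 form a three-membered ring, each nitrogen carries one methyl group, and C2 carries the oxygen. In the product `C[N:3]([N:7]=[C:2]=O)[CH3:5]` that small ring is gone. Both methyl groups sit on N3, and N7 is the nitrogen of an isocyanate group.

Reading the two drawings side by side gives the list of changes. C5-N7 breaks. C5-N3 forms, which puts the methyl group on the neighbouring nitrogen. N3-C2 breaks, which opens the small ring. N7-C2 rises to a double bond. The bond between the two nitrogens is drawn single on both sides.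

That leaves several open questions. Where does the methyl carbon sit between its two nitrogens at the saddle point? How much of the ring bond N3-C2 remains there? Does the saddle point look like the reactant or like the product? And what does a methyl shift of this kind cost?

The saddle point and the energies are the RGD1 data set's: electronic energies at B3LYP-D3/TZVP in the gas phase, each side as the set optimised it. The set assigned the saddle point to this reaction with a trained classifier and reports no path followed from it at a DFT level. Bond orders (Wiberg, IAO basis) and IAO charges are ours, at B3LYP-D3(BJ)/def2-SVP on the set's geometries.

For the methyl carbon and its two nitrogens, C5-N3 at the transition state, 1.95 Å, is longer than C5-N7, 1.91 Å. The bond orders tell how much bonding each contact carries: the calculation finds a bond order of 0.46 for C5-N3 at the transition state and a bond order of 0.48 for C5-N7. Next comes the ring bond, and here C5-N7 at the transition state, 1.91 Å, is longer than N3-C2, 1.43 Å. In bond-order terms, the bond order of N3-C2 at the transition state, 0.89, is larger than that of C5-N7, 0.48. Counted as shares of the whole change, C5-N7 stands at 53% of its change in bond order at the transition state, and N3-C2 stands at 13% of its change in bond order. Comparing the methyl shift with the ring opening, C5-N3 is further along than N3-C2 at the transition state. The carbon-nitrogen bond that becomes part of the isocyanate shows a bond order of 1.33 for N7-C2 at the transition state.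

How evenly are the changes spread? The computed structure has a synchronicity of 0.68 at the transition state, and on average the three forming and breaking bonds stand at 37% of their change in bond order at the transition state. On the question of which side the saddle point looks like, this is an early transition state.

Now the energies. The methyl shift comes with a barrier of 69.3 kcal/mol above the reactant. Setting the isocyanate against the three-membered ring gives a -20.7 kcal/mol reaction energy. The way back has a reverse barrier above the product that comes to 90.0 kcal/mol.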